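Put yourself where the forecaster stood. It had the structures, the list of bonds that change and the question, and it had no number from the calculation. You have the same drawing in front of you: `c1cc(cc(CO)c1)-n1c2[n:8]cncc2nc1.C[CH2:1][Br:9]>>c1ccc(CO)cc1-n1c2[n+:8]([CH2:1]C)cncc2nc1.[Br-:9]`. The change drawn is a substitution of halide by the ring nitrogen of a pyridine-type heteroarene. Read the labels with me. C1 is the methylene carbon of the bromoethane, the one carrying Br9, and N8 is a ring nitrogen of the substrate. N8-C1 forms and C1-Br9 breaks, and the two neutral reactants give a cation and a bromide anion.

What could you say from that alone? The forecaster reasoned that two neutral partners give an ion pair and that nothing around them would ease the separating charges. It thought N8 a weaker nucleophile than a pyridine nitrogen because the second ring nitrogen and the fused system should draw density away. The forecaster assumed that the methyl group on C1 would raise the barrier above that of a methyl halide. All of that should add to the barrier. And how far should the bonds have changed at the transition state? The forecaster concluded that the weak nucleophile and the unaided charges would push the transition state late. It expected C1-Br9 to be well stretched there and N8-C1 to be largely formed.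

Now the calculation. The energies and geometries come from OrbMol v2, a neural network potential. In what follows, values are gas-phase electronic energy, counted from the complex of both partners, save where noted. How large is the barrier, then? The calculation gives a barrier of 31.9 kcal/mol, and the blind forecast of 31.0 kcal/mol for the barrier lies 0.9 kcal/mol under the calculated value. The path began from one initial conformer.

What does the transition state look like? Start with charge and bond order. For these figures, GFN2-xTB provided both the charges and the Wiberg bond orders. The substrate has given up charge at the saddle point, and the bromoethane has taken up charge at the saddle point. The two changing bonds show a bond order of 0.34 for N8-C1 at the transition state and a bond order of 0.49 for C1-Br9. By bond order, N8-C1 is less fully formed than the forecaster expected.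

Now the lengths, bond by bond. Take the carbon-bromine bond: the calculation finds a C1-Br9 separation of 1.96 Å at the start of the path. Next to it stands C1-Br9 measuring 2.60 Å at the saddle, and the forecast of 2.55 Å for C1-Br9 is 0.05 Å shorter than the calculated value. What about the new bond? The optimised structures give an N8-C1 length of 1.49 Å at the product end. Beside that comes N8-C1 measuring 1.99 Å at the transition state, and the forecast of 1.97 Å for N8-C1 is 0.02 Å shorter than the calculated value. The potential was built to copy ωB97M-V/def2-TZVPD.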